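`CCC(=O)[N-:4][N+:5](C)=[CH2:9].FC(F)[C:6]#[CH:8]>>CCC(=O)[N:4]1[N:5](C)[CH2:9][CH:8]=[C:6]1C(F)F`

`CCC(=O)[N-:4][N+:5](C)=[CH2:9].c1coc([C:6]#[CH:8])c1>>CCC(=O)[N:4]1[N:5](C)[CH2:9][CH:8]=[C:6]1c1ccco1`

Read from left to right, both reactions drawn here are of one class: each is a 1,3-dipolar cycloaddition of an azomethine imine to an alkyne.

The azomethine imine `CCC(=O)[N-:4][N+:5](C)=[CH2:9]` is the same molecule in both reactions. Its three-atom chain runs N4, N5, C9: N4 carries a formal negative charge and a propanoyl group, N5 carries a formal positive charge and a methyl group, and C9 is a methylene end joined to N5 by a double bond. The partner in each reaction is a terminal alkyne, in which C8 bears a hydrogen and C6 bears the substituent. The same two bonds form in both members: C9-C8 joins the methylene end to the terminal alkyne carbon, and N4-C6 joins the acylated nitrogen to the substituted alkyne carbon. No bond breaks outright: C9-N5 drops to a single bond, and C8-C6, triple in the alkyne, is a double bond in the product.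

The one group that is changed stands directly on C6, an atom that forms one of the new bonds. In the difluoromethyl member it is a carbon bearing two fluorine atoms and one hydrogen; in the 2-furyl member it is a furan ring, attached through the ring carbon next to its oxygen.

Each product contains a five-membered ring and carries no formal charge. The ring runs N4, N5, C9, C8, C6, with the propanoyl group on N4, the methyl group on N5 and the changed group on C6.

Gaps of 1.0 kcal/mol or less are left uncalled; both levels use one set of geometries, optimised at B3LYP-D3(BJ)/def2-SVP; for either member a barrier is the height above the separated molecules; the numbers compared are electronic energies in the gas phase.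

The barriers at B3LYP-D3(BJ)/def2-SVP are 3.8 kcal/mol for the difluoromethyl member and 5.8 kcal/mol for the 2-furyl member, a gap of 2.0 kcal/mol with the difluoromethyl member as the lower.

At B3LYP-D3(BJ)/def2-TZVP the barrier is 8.4 kcal/mol for the difluoromethyl member and 9.1 kcal/mol for the 2-furyl member: 0.7 kcal/mol apart, and so too close to call.

Going from B3LYP-D3(BJ)/def2-SVP to B3LYP-D3(BJ)/def2-TZVP, the barrier of the difluoromethyl member moves by +4.6 kcal/mol, that of the 2-furyl member by +3.3 kcal/mol; with its sign, as the 2-furyl member's barrier less the difluoromethyl member's, the gap reads +2.0 kcal/mol and then +0.7 kcal/mol: a move of 1.3 kcal/mol.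

Over 150 counted pairs, made of 171 reactions of this class, the same change of level moves a barrier by 4.1 kcal/mol in the median and a pair's gap by 0.2 kcal/mol, sizes without sign; eight of ten gaps move by 0.7 kcal/mol or less; 104 of the pairs have a gap that is called at B3LYP-D3(BJ)/def2-SVP: at B3LYP-D3(BJ)/def2-TZVP the order is kept in 94 of these, turned round in 1 and too close to call in 9; the class's count takes in this pair too.

Should a further pair of this class come up, the gap at B3LYP-D3(BJ)/def2-TZVP is estimated as the gap at B3LYP-D3(BJ)/def2-SVP, plus or minus 0.7 kcal/mol in eight cases of ten; a single barrier is another matter: its median move, 4.1 kcal/mol, is at least twice the gap's, 0.2 kcal/mol; none of these numbers says how accurate either level is.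

This pair's own move of the gap, 1.3 kcal/mol, lies beyond the 0.7 kcal/mol that covers eight cases of ten; and the order that is called at B3LYP-D3(BJ)/def2-SVP cannot be called at B3LYP-D3(BJ)/def2-TZVP.

How often such an estimate holds was counted on some computed cases of the class; for further cases it may hold less often.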